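What does the step `C[C@@H:5]1[C:2](=O)[CH2:8][CH2:3]1>>C[CH:5]=[CH2:3].O=[C:2]=[CH2:8]` do to its bonds, how far is its barrier corrected between two kinds of energy, and what margin does a further step of its class need? As drawn, C5 carries a methyl group and a hydrogen and is a stereocentre, C2 carries the carbonyl oxygen, and C3 and C8 are methylene carbons with no substituent. Two carbon-carbon bonds break and two carbon-carbon single bonds become double bonds: this step and the other members of its class, steps that start from one molecule, taken from two public data sets and computed anew, share this pattern of bonds. The sorting looks at the changing bonds and at which of them share an atom, at nothing beyond in the molecule; the members hold up to 10 non-hydrogen atoms. The reactant `C[C@H:5]1[CH2:3][CH2:8][C:2]1=O` is a cyclobutanone, its four ring carbons joined in the order C5, C2, C8, C3 and back to C5. The two bonds that break share no atom: C5-C2 joins the stereocentre to the carbonyl carbon, and C3-C8 joins the two methylene carbons. The other two ring bonds are the ones that change order: C5-C3 rises to a double bond, and C8-C2 rises to a double bond. At the saddle point the reacting atoms C5, C2, C8 and C3 form a ring of four atoms. One molecule gives two: propene, `[CH2:3]=[CH:5]C`, with its new double bond C5-C3, and ketene, `[CH2:8]=[C:2]=O`, with its new double bond C8-C2. In ketene, C2 bears two double bonds, one to oxygen and one to C8, and C8 bears two hydrogens. The two barriers told here count from the minimum at the reactant end of the path; in this class one molecule passes through the saddle point; all at B3LYP-D3(BJ)/def2-SVP, geometries and harmonic frequencies too, as an ideal gas at 298.15 K and 1 atm. To the electronic barrier are added the changes in zero-point energy and thermal enthalpy and the entropy term, which is minus the temperature times the change in entropy. The electronic barrier of this step, 52.2 kcal/mol, becomes 49.9 kcal/mol in free energy: the correction amounts to -2.3 kcal/mol. The entropy term alone comes to -0.1 kcal/mol: a single molecule keeps its translation and nearly all its rotation on the way to the saddle point. In the 63 steps counted for this class the median correction is -3.3 kcal/mol, four in five from -5.0 kcal/mol to -1.7 kcal/mol; this step's correction lies inside that range. To estimate a further step of this class, take 3.3 kcal/mol off its electronic barrier and expect to be within 1.7 kcal/mol, as for at least four in five counted steps. 52.2 kcal/mol less 3.3 kcal/mol leaves 48.9 kcal/mol; computed: 49.9 kcal/mol; the gap, 1.0 kcal/mol, lies inside the margin.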